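I start with the drawing. The reaction is `C[C@@:2]1(C2OCCO2)[CH2:8][CH:6]=[N:7]1>>C/[C:2](C1OCCO1)=[N:7]\[CH:6]=[CH2:8]`. The ring has four atoms: three carbons and one nitrogen. C2 carries a methyl group and the 1,3-dioxolan-2-yl group. The partner, `CC(=O)O[C@:2]1(C)[CH2:8][CH:6]=[N:7]1`, is the same ring with the acetoxy group in that place. That is the one change. It sits directly on C2, an atom that loses a bond in this step. I note one more detail: the acetoxy group is joined to C2 through an oxygen, and the 1,3-dioxolan-2-yl group through a carbon.

Now the bonds. C8-C2 breaks. N7-C2 rises to a double bond. C8-C6 rises to a double bond. C6-N7 drops to a single bond. The ring has opened to a chain, `C=C/N=C(\C)C1OCCO1` in the 1,3-dioxolan-2-yl case.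

My questions are clear. What does the swap do to the barrier? How far has the breaking bond come in each member? What charge sits on C2? Where does each step end?

I fix the convention: unless something else is named, barriers are counted from the reactant at its lowest located minimum and given in electronic energy, in the gas phase, at ωB97M-V/def2-TZVP//B3LYP-D3(BJ)/def2-SVP. I take the barrier straight away. In the calculation, from the acetoxy member to the 1,3-dioxolan-2-yl member the barrier in electronic energy above the reactant at its lowest located minimum at ωB97M-V/def2-TZVP//B3LYP-D3(BJ)/def2-SVP in the gas phase goes up by 7.9 kcal/mol, from 33.3 kcal/mol to 41.2 kcal/mol.

Now I set the two transition states side by side. For this, the charges are IAO charges and the bond orders are of Wiberg's kind, in the IAO basis, at B3LYP-D3(BJ)/def2-SVP. I begin with C8-C2, the bond on the carbon that holds the changed group. I also check C8, at its other end. The two members are about the same in the share of its change in bond order that C8-C2 has made and the charge on C8, all at the transition state.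

I accept that and move to C2 itself. What charge does the changed group leave there? The charge on C2 at the transition state of the 1,3-dioxolan-2-yl member, 0.18 e, is more negative than that at the transition state of the acetoxy member, 0.35 e.

Where on the path does each saddle point sit? The transition state is central in both members.

Next I go to the open chains at the end of the step. How do the two members compare there? The reaction energy in electronic energy between the reactant and the product, each at its lowest located minimum at ωB97M-V/def2-TZVP//B3LYP-D3(BJ)/def2-SVP in the gas phase for the acetoxy member, -4.7 kcal/mol, is lower than that for the 1,3-dioxolan-2-yl member, 0.2 kcal/mol.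

I return to the barrier once more. The barrier in electronic energy above the reactant at its lowest located minimum at B3LYP-D3(BJ)/def2-SVP in the gas phase for the acetoxy member, 28.8 kcal/mol, is lower than that for the 1,3-dioxolan-2-yl member, 37.4 kcal/mol.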